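`COC(OC)/[CH:9]=[CH:5]/[CH2:2][SiH:8](C)C`

Si8-C9 forms and Si8-C2 breaks: the silicon atom leaves one end of a three-carbon chain and lands on the other end. In the same step, C2-C5 rises to a double bond and C5-C9 drops to a single bond. The whole change, for when I come back to these notes: `COC(OC)/[CH:9]=[CH:5]/[CH2:2][SiH:8](C)C>>COC(OC)[C@H:9]([CH:5]=[CH2:2])[SiH:8](C)C`.

Start with the reactant, `COC(/[CH:9]=[CH:5]/[CH2:2][SiH:8](C)C)OC`. It is one open-chain molecule, and the product is an isomer of it, with the same atoms connected differently. Walking along the chain: C2 is a methylene carbon with two hydrogens, bonded to Si8 and C5. C5 carries one hydrogen and is double-bonded to C9. C9 carries one hydrogen and a dimethoxymethyl group, which is a dimethyl acetal: one carbon bearing a hydrogen and two methoxy groups. As drawn, the double bond is trans, with C2 and the acetal carbon on opposite sides of it. Si8 carries one hydrogen and two methyl groups, plus its bond to the chain.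

Now the product, `[CH2:2]=[CH:5][C@@H:9](C(OC)OC)[SiH:8](C)C`. C9 is a saturated carbon here, with four different groups on it: a hydrogen, the dimethylsilyl group, the dimethoxymethyl group and a vinyl group. It is a stereocentre, drawn as one configuration. The vinyl group is made of C5 and C2, with C2 as its methylene end, still holding its two hydrogens. Tracking the groups: the acetal stays on C9, untouched, and now sits right next to silicon's new carbon partner's vinyl group on the same centre. The hydrogen and both methyl groups stay on Si8 and travel with it from C2 to C9.

33 reactions that we have computed ourselves make up a card of this reaction's class: each, as drawn, a 1,3-silyl shift of an allylsilane, each with a path that joins its two ends; all of them start from an (E)- or (Z)-3-substituted allylsilane with three hydrogens on silicon, an (E)-3-substituted allyldimethylsilane, or an (E)-crotylsilane with two hydrogens and an aryl or tert-butyl group on silicon; of this reaction the same holds, and the card was counted without it. The level is ωB97M-V/def2-TZVP//B3LYP-D3(BJ)/def2-SVP in the gas phase, the energies are electronic, and a barrier counts from the minimum at the reactant end of the path. Eight of ten barriers of the card lie between 45.4 kcal/mol and 49.9 kcal/mol; the median, 47.1 kcal/mol, is the estimate for this reaction. How far such an estimate carries, the members show: left out in turn and given the median of the others, they are missed by 1.8 kcal/mol on the mean; for 76% of them the estimate lies within two kcal/mol. This reaction's calculated barrier is 47.3 kcal/mol. That lies inside the span of the card's middle eight tenths. At 0.2 kcal/mol too low, the estimate's miss is smaller than the card's mean error of 1.8 kcal/mol. At the saddle point, for Si8-C9 the card's middle eight tenths run from 2.29 Å to 2.40 Å; the median of all, 2.36 Å, is the estimate; the calculated length, 2.36 Å, lies 0.00 Å from it; for Si8-C2 the card's middle eight tenths run from 2.33 Å to 2.49 Å; the median of all, 2.37 Å, is the estimate; the calculated length, 2.37 Å, lies 0.00 Å from it. The saddle point is central, judged by how far the bond changes have come.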